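`CC[N+:9](=[CH2:3])[O-:8].N#CC[CH:5]=[CH2:4]>>CC[N:9]1[CH2:3][CH2:4][C@H:5](CC#N)[O:8]1`

`C=CC[N+:9](=[CH2:3])[O-:8].N#CC[CH:5]=[CH2:4]>>C=CC[N:9]1[CH2:3][CH2:4][C@@H:5](CC#N)[O:8]1`

As drawn, from left to right, either reaction is a 1,3-dipolar cycloaddition of a nitrone to an alkene.

One change separates the two structures: the group on N9 is ethyl in the ethyl member and allyl in the allyl member. The alkene partner is the same molecule in both. Keep the atoms straight: each nitrone has a methylene end, C3, doubly bonded to N9, and O8 singly bonded to N9, with the formal plus charge on N9 and the formal minus on O8. The alkene partner has a terminal carbon, C4, doubly bonded to C5, and C5 bears a cyanomethyl group. In both members, C3-C4 forms and O8-C5 forms. No bond breaks as drawn: C3-N9 drops to a single bond, and so does C4-C5. The varied group sits directly on N9, the middle atom of the nitrone. N9 forms no new bond itself, but it is bonded to C3 and O8, the two nitrone atoms that carry the new bonds. The ethyl group is a saturated two-carbon chain. The allyl group is a three-carbon chain ending in its own double bond, which stays untouched in the product. Each product is a saturated five-membered ring of N9, C3, C4, C5 and O8, with the varied group still on N9 and the cyanomethyl group on C5.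

No structure is optimised anew for either level: the geometries are those of B3LYP-D3(BJ)/def2-SVP; no lower barrier is named where the two lie within 1.0 kcal/mol; the barriers are given in electronic energy, in the gas phase; the two barriers have the same kind of zero: the separated molecules.

The ethyl member's barrier stands at 4.0 kcal/mol and the allyl member's at 2.8 kcal/mol at B3LYP-D3(BJ)/def2-SVP: the allyl member has the lower barrier, by 1.2 kcal/mol.

The barriers at ωB97M-V/def2-TZVP are 8.9 kcal/mol for the ethyl member and 8.3 kcal/mol for the allyl member: 0.6 kcal/mol apart, and so too close to call.

The barriers move by +4.9 kcal/mol for the ethyl member and by +5.5 kcal/mol for the allyl member between B3LYP-D3(BJ)/def2-SVP and ωB97M-V/def2-TZVP; with its sign, as the allyl member's barrier less the ethyl member's, the gap reads -1.2 kcal/mol and then -0.6 kcal/mol: a move of 0.6 kcal/mol.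

Among 153 counted pairs that 197 reactions of the class form, 5.3 kcal/mol is the median size of a barrier's move and 0.6 kcal/mol that of a gap's; eight of ten gaps move by 1.2 kcal/mol or less; of the 94 pairs whose gap is called at B3LYP-D3(BJ)/def2-SVP, the order at ωB97M-V/def2-TZVP is the same in 70, the reverse in none and too close to call in 24; this pair is one of those counted.

Turning to a further pair of the class, the gap at B3LYP-D3(BJ)/def2-SVP carries over to ωB97M-V/def2-TZVP as it is, within 1.2 kcal/mol in eight cases of ten; against a gap's 0.6 kcal/mol, a barrier's own median move is 5.3 kcal/mol: twice as much or more; what is counted is what the change of level does to a pair's gap, not the error of either level.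

This pair's gap moves by 0.6 kcal/mol, within the allowance of 1.2 kcal/mol; and the order that is called at B3LYP-D3(BJ)/def2-SVP cannot be called at ωB97M-V/def2-TZVP.

How often such an estimate holds was counted on some computed cases of the class; for further cases it may hold less often.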